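Student: If I see only the two structures, what can I say of the transition state of this rearrangement, and how high does the barrier come out?

Tutor: Let us go the way a forecaster went who had nothing but the drawings. The forecaster thought at once of an amino group that has to wander from one carbon to the next. Here is the step with its labels: `C[N:6](C)[CH:3](N)/[CH:4]=[N:1]\O>>C[N:6](C)[CH:4]1[N:1](O)[CH:3]1N`. In the reactant `C[N:6](C)[CH:3](N)/[CH:4]=[N:1]\O` the carbon C3 bears the dimethylamino nitrogen N6 and a primary amino group, and it is joined to C4, the oxime carbon, whose nitrogen N1 bears the hydroxyl group. In the product `C[N:6](C)[CH:4]1[CH:3](N)[N:1]1O` the atoms C3, C4 and N1 make a ring of three atoms, and N6 stands on C4. To get there, N6-C4 forms, C3-N1 forms and C3-N6 breaks.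

The forecaster reasoned that a shift of an amino group between neighbouring carbons should be costly, since the migrating nitrogen would have to bridge both carbons on its way. It reasoned further that N1 would have to fold back toward C3 while this goes on, and that the oxime framework would have to bend hard for that. The forecaster argued that giving up the carbon-nitrogen double bond for a small ring should make the step cost energy overall. From this it expected a high barrier and a late transition state that would already look like the ring. The forecaster pictured the new bond from N1 to C3 as already fairly short at that point, and it pictured the bond from C3 to N6 as clearly stretched. The forecaster thought that the amino group on C3 and the hydroxyl group on N1 would alter this only slightly.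

Now to the optimised saddle point, where the reacting atoms form a ring of four atoms. Take the leaving bond, which starts from a C3-N6 distance of 1.48 Å at the reactant end of the path. The calculation finds a C3-N6 distance of 2.17 Å at the transition state. On this stretch, the forecast of 2.15 Å for C3-N6 was 0.02 Å too short, which counts as a hit.

Next comes the ring closure between the oxime nitrogen and the aminal carbon. The structure has a C3-N1 distance of 2.50 Å, against a C3-N1 distance of 1.50 Å at the product end of the path. The blind forecast of 1.88 Å for C3-N1 at the transition state was 0.62 Å too short.

The third bond is the one that takes up the migrating nitrogen, and the saddle point shows an N6-C4 distance of 1.56 Å.

Lengths are one measure; how much bonding there is at each contact is another. A word on the terms: bond orders are Wiberg bond orders in the IAO basis and charges are IAO charges. By that measure, C3-N6 has made 75% of its change in bond order at the transition state, and N6-C4 has made 69% of its change in bond order. For the closing bond, C3-N1 has made 8% of its change in bond order. The order of events is stated by the path itself: along the path C3-N6 changes before C3-N1, and along the path N6-C4 changes before C3-N1. Meanwhile the oxime nitrogen changes its charge: the computed values are N1 with a charge of -0.11 e at the reactant end of the path and N1 with a charge of -0.44 e at the transition state. Over all three bonds, on average the three forming and breaking bonds stand at 51% of their change in bond order. As to where the saddle point stands between the two ends, the blind forecast that the transition state would be late does not hold: this is a central transition state.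

There remains your second question, the height. A convention comes before the energies: unless something else is named, an energy here is an electronic energy at B3LYP-D3(BJ)/def2-SVP in the gas phase, and a barrier is counted from the minimum at the reactant end of the path. Between the two minima the computation yields a reaction energy of 23.5 kcal/mol in electronic energy between the minima at the two ends of the path at B3LYP-D3(BJ)/def2-SVP in the gas phase. The climb to the saddle point comes out as a 55.6 kcal/mol barrier in electronic energy above the minimum at the reactant end of the path at B3LYP-D3(BJ)/def2-SVP in the gas phase. For the height, the blind forecast of 48.0 kcal/mol for the barrier in electronic energy above the minimum at the reactant end of the path at B3LYP-D3(BJ)/def2-SVP in the gas phase was 7.6 kcal/mol too low.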